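Which groups sit on or next to the reacting atoms in `O=C1CC[N+:5](=[CH2:6])[N-:7]1.Clc1ccc([C:9]#[CH:2])cc1>>O=C1CC[N:5]2[CH2:6][C:9](c3ccc(Cl)cc3)=[CH:2][N:7]12`? As drawn, from left to right, this step is a 1,3-dipolar cycloaddition of an azomethine imine to an alkyne.

What does the first molecule carry at its reacting atoms? C6 is a methylene end with two hydrogens, joined by a double bond to N5. N5 holds the formal positive charge. N7 holds the formal negative charge, is bonded to N5, and has a carbonyl group directly on it. Two methylene groups link that carbonyl carbon back to N5 and complete a five-membered ring.

What does the second molecule carry? It is a terminal alkyne, with a triple bond between C9 and C2. C2 bears a single hydrogen, and C9 bears a para-chlorophenyl group.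

Which bonds change? Two bonds form: C6-C9 and N7-C2. C6-N5 drops to a single bond, and C9-C2 drops from a triple to a double bond, while the formal charges on N5 and N7 disappear.

What is new in the product, `O=C1CC[N:5]2[CH2:6][C:9](c3ccc(Cl)cc3)=[CH:2][N:7]12`? It has a second five-membered ring, made of N5, C6, C9, C2 and N7, fused to the original ring through the two nitrogens. C6 is now a methylene group between N5 and C9. C9 bears the aryl group and a double bond to C2, and C2 bears its hydrogen and N7. N7 is now bonded to three atoms: N5, C2 and the carbonyl carbon.

Gas phase, electronic energies, barriers from the separated molecules; the geometries come from B3LYP-D3(BJ)/def2-SVP. This step's barrier reads 6.8 kcal/mol at B3LYP-D3(BJ)/def2-SVP and 10.5 kcal/mol at ωB97M-V/def2-TZVP, a move by +3.7 kcal/mol. The moves of 392 steps computed alike in its class have the median +5.2 kcal/mol; eight of ten are found in the span from +4.0 kcal/mol to +6.7 kcal/mol: this step lies under the lower end of that span. For a next step of this class computed alike, add the class's median to its barrier at B3LYP-D3(BJ)/def2-SVP and allow 1.5 kcal/mol either way for the barrier at ωB97M-V/def2-TZVP: in the class itself that held for eight of ten or more of the steps. By themselves this step's two barriers differ by 3.7 kcal/mol; the sum with the median, 12.0 kcal/mol, is 1.5 kcal/mol off, within the allowance; that allowance is the span's longer side from the median: a step can lie beyond the end nearer the median and within the allowance. This step is itself among the 392 steps counted.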